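Take a look at what sits on the reacting atoms in `C[N@@+:4](CC#N)([CH2:8][C:9]#[CH:3])[O-:1]>>C[N:4](CC#N)[O:1][CH:3]=[C:9]=[CH2:8]`. The step drawn here, read from left to right, is a [2,3] shift of propargylamine N-oxides to O-allenyl hydroxylamines. On the left you have N4 with a formal positive charge and four different substituents: a methyl group, a cyanomethyl group, O1 with its formal negative charge, and the methylene carbon C8. What lies beyond C8? You meet C9, then C3, joined by a triple bond, with one hydrogen on C3 at the end of the chain. Which bonds change? C8-N4 breaks and C3-O1 forms. C9-C8 rises to a double bond, and C3-C9, triple on the left, is double on the right. What do you have on the right? A neutral N4 bearing three substituents, and an allene chain on O1 that ends in the methylene carbon C8. No structure was relaxed in a solvent model: each such model acts on the gas-phase geometries as they are; barriers are heights above the reactant at its lowest located minimum; all barriers rest on electronic energies from B3LYP-D3(BJ)/def2-SVP. The barrier of this step is 17.3 kcal/mol in a conductor-like polarizable continuum model of acetonitrile, 16.3 kcal/mol in the SMD (solvation model based on density) continuum model of acetonitrile: the change of model shifts the barrier by -1.0 kcal/mol. Across the 36 steps counted in this class, the median shift of the barrier is -1.1 kcal/mol; eight of ten lie between -1.7 kcal/mol and -0.8 kcal/mol; this step, itself counted, lies within that span. When a further step of the class is taken up, the barrier in the SMD model of acetonitrile is estimated as the one in the conductor-like model of acetonitrile less 1.1 kcal/mol, plus or minus 0.6 kcal/mol, the farthest that the span runs from its median; such a margin leaves each model's own error aside; more than half of the median shift is margin here (0.6 kcal/mol of 1.1 kcal/mol): the direction carries to a further step, the size much less so. Taking this step as the case, 17.3 kcal/mol less 1.1 kcal/mol is 16.2 kcal/mol, and the calculation in the SMD model of acetonitrile has 16.3 kcal/mol, and that leaves 0.1 kcal/mol, inside the margin; with nothing taken off the gap would be 1.0 kcal/mol. On the same geometries the more reliable ωB97M-V/def2-TZVP puts this step's gas-phase barrier 8.7 kcal/mol higher than B3LYP-D3(BJ)/def2-SVP does.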